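`C[S:3][O:8][CH2:5][C:4]#[C:7]c1c(F)c(F)c(F)c(F)c1F`

The sulfur S3 carries a methyl group and is bonded to O8. O8 sits on the methylene carbon C5, C5 is joined to the alkyne carbon C4, and the other alkyne carbon, C7, bears the pentafluorophenyl group. The reaction as drawn is `C[S:3][O:8][CH2:5][C:4]#[C:7]c1c(F)c(F)c(F)c(F)c1F>>C[S@@:3](=[O:8])[C:7](c1c(F)c(F)c(F)c(F)c1F)=[C:4]=[CH2:5]`. C7-S3 forms and C5-O8 breaks, and in the drawn product O8-S3, C4-C5 and the former triple bond C4-C7 are double bonds. The step drawn here, read from left to right, is a [2,3]-sigmatropic rearrangement of a propargylic sulfenate to an allenyl sulfoxide.

What would one expect from these structures? The forecaster reasoned that the sulfur lone pair would reach C7 while C5-O8 let go, with a single cyclic transition structure and no intermediate; it expected a path in one stage. The forecaster argued that the weak sulfur-oxygen single bond would give way to a strong sulfinyl bond and that the step would be strongly downhill. The forecaster concluded that such a step should have an early transition state. The forecaster thought that the pentafluorophenyl group would make C7 electron-poor and welcome the incoming lone pair, and that this would lower the barrier; the premise about C7 is probably mistaken, as such a group tends to make the far alkyne carbon, C4, the electron-poor one. The forecaster reasoned that the electron-poor alkyne and the weak sulfur-oxygen linkage would let oxygen begin to depart before sulfur engaged C7, and that C5-O8 would therefore change ahead of C7-S3.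

For the calculation, bond orders are Wiberg bond orders in the IAO basis. Barriers are counted from the minimum at the reactant end of the path; unless something else is named they are given in electronic energy, in the gas phase, at B3LYP-D3(BJ)/def2-SVP.

C7-S3 and C5-O8 are the bonds to watch on the way up. 25% into the stretch of the path in which the bonds change, the electronic energy at B3LYP-D3(BJ)/def2-SVP in the gas phase stands at 16.0 kcal/mol above the minimum at the reactant end of the path; C7-S3 is 2.63 Å long (bond order 0.13), C5-O8 is 1.49 Å long (0.86).

How high is the top of the path? The calculation gives a barrier in electronic energy above the minimum at the reactant end of the path at B3LYP-D3(BJ)/def2-SVP in the gas phase that comes to 22.6 kcal/mol. Beside that figure stands a barrier in electronic energy above the minimum at the reactant end of the path at ωB97M-V/def2-TZVP//B3LYP-D3(BJ)/def2-SVP in the gas phase that comes to 23.7 kcal/mol. On the height, the blind forecast of 16.0 kcal/mol for the barrier in electronic energy above the minimum at the reactant end of the path at B3LYP-D3(BJ)/def2-SVP in the gas phase lies 6.6 kcal/mol under the calculated value.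

Where does the transition state lie? The transition state comes at 51% of the stretch of the path in which the bonds change. The blind forecast that the transition state would be early does not hold: judged by how far the bond changes have come, the transition state is central.

Do C7-S3 and C5-O8 change one after the other or at once? C7-S3 reaches half of its change at 48% of the stretch of the path in which the bonds change, and C5-O8 reaches half of its change at 50% of that stretch. As for the sequence, the blind forecast that C5-O8 would change before C7-S3 along the path does not hold: along the path C7-S3 and C5-O8 change together.

Is there an intermediate anywhere along the way? The forecast that the path would run in one stage holds: the path runs in one stage.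

Past the transition state, the atoms to look at are again S3, C7, C5 and O8. 74% into the stretch of the path in which the bonds change, the electronic energy at B3LYP-D3(BJ)/def2-SVP in the gas phase stands at 17.7 kcal/mol above the minimum at the reactant end of the path; C7-S3 is 2.09 Å long (bond order 0.60), C5-O8 is 2.37 Å long (0.14). At 74% of that stretch the path is not yet at its end: the energy there lies 7.8 kcal/mol above the minimum at the product end of the path. The calculation finds a 9.9 kcal/mol reaction energy in electronic energy between the minima at the two ends of the path at B3LYP-D3(BJ)/def2-SVP in the gas phase. A basis as small as def2-SVP describes oxidised sulfur poorly. On the same geometries the more reliable ωB97M-V/def2-TZVP gives this step a reaction energy of +0.2 kcal/mol.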